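`c1ccc([C:4]2=[CH:8][C:2](=[O:5])[C:10](=[O:9])[O:1]2)c(C2OCCO2)c1>>c1ccc([C:4]([CH:8]=[C:2]=[O:5])=[O:1])c(C2OCCO2)c1.[C-:10]#[O+:9]`

`CCOc1ccccc1[C:4]1=[CH:8][C:2](=[O:5])[C:10](=[O:9])[O:1]1>>CCOc1ccccc1[C:4]([CH:8]=[C:2]=[O:5])=[O:1].[C-:10]#[O+:9]`

Taken from left to right as drawn, each of the two reactions is a loss of carbon monoxide from a furan-2,3-dione to an alpha-oxoketene.

Same in both reactions: the left-hand side is one molecule, built on a five-membered ring of O1, C4, C8, C2 and C10. C4 carries a benzene ring, C2 carries O5 as a carbonyl oxygen, C10 carries O9 as a carbonyl oxygen, and C8-C4 is the ring's double bond. The right-hand side is two molecules: an open chain with the benzene ring on C4, and carbon monoxide, made of C10 and O9.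

Gone on the right: O1-C10 and C10-C2, the two bonds that tie C10 into the ring. So the ring is open, and C10 and O9 form a separate molecule. No atom has a new neighbour on the right; the new features are between atoms already bonded. O1-C4 rises to a double bond. C2-C8 rises to a double bond, which gives the chain C8, C2, O5 of a ketene. C8-C4 drops to a single bond. C10-O9 is drawn double on the left and triple on the right, with a formal minus charge on C10 and a formal plus charge on O9.

The one changed group stands on the benzene ring, at the carbon neighbouring the one that bears C4. The 1,3-dioxolan-2-yl member has there the 1,3-dioxolan-2-yl group, joined through the carbon between its two oxygens. The ethoxy member has the ethoxy group, joined through its oxygen. On both sides of each reaction the group stands further off, with two benzene carbons between it and C4: on no atom whose bonds change, and on no neighbour of one.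

Only the medium changes; the reaction energies stay electronic and at B3LYP-D3(BJ)/def2-SVP; for both members the reaction energy is taken between the separate, relaxed molecules of the two sides, right-hand side less left-hand side; the structures of reactants and products were optimised once, in the gas phase, and both media use them; lower means more negative or less positive, and a lower member is named only where the two differ by more than 1.0 kcal/mol.

Taken in the gas phase, the reaction energy is 22.1 kcal/mol in the 1,3-dioxolan-2-yl member's case and 24.4 kcal/mol in the ethoxy member's; the 1,3-dioxolan-2-yl member's reaction energy is the lower of the two, by 2.3 kcal/mol.

The 1,3-dioxolan-2-yl member has a reaction energy of 24.1 kcal/mol in a conductor-like polarizable continuum model of acetonitrile, the ethoxy member one of 26.4 kcal/mol; the 1,3-dioxolan-2-yl member's reaction energy is the lower of the two, by 2.3 kcal/mol.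

Subtracting the 1,3-dioxolan-2-yl member's reaction energy from the ethoxy member's gives the energy of a formal exchange: the ethoxy member's reaction forwards, the 1,3-dioxolan-2-yl member's backwards.

The step from the gas phase to the conductor-like model of acetonitrile changes the reaction energy of the 1,3-dioxolan-2-yl member by +2.0 kcal/mol and that of the ethoxy member by +2.0 kcal/mol; the difference is +2.3 kcal/mol both times: unchanged to the tenth.

The count for this class covers 387 pairs built from 281 reactions: one reaction energy shifts by 1.8 kcal/mol and a pair's difference by 0.4 kcal/mol (median sizes); in eight pairs out of ten the difference changes by 1.0 kcal/mol at most; a lower member can be named in the gas phase in 227 pairs: in the conductor-like model of acetonitrile the same member is lower in 215, the other in 1, and the call is too close in 11; the pairs counted for the class include this pair.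

If a pair is a new one of this class, the difference in the gas phase serves as the estimate in the conductor-like model of acetonitrile, to within 1.0 kcal/mol eight times out of ten; of the 227 ranked pairs the ranking survives in 215; one reaction energy alone shifts by 1.8 kcal/mol in the median, at least double the 0.4 kcal/mol of a difference; agreement between the two settings is counted; the accuracy of the continuum model is a separate matter.

In this pair the difference is the same to the tenth at both settings, within the rule's 1.0 kcal/mol; the ranking is the same both times: the 1,3-dioxolan-2-yl member lies lower in the gas phase and in the conductor-like model of acetonitrile.

How often such an estimate holds was counted on some computed cases of the class; for further cases it may hold less often.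

On the same geometries the more reliable ωB97M-V/def2-TZVP gives gas-phase reaction energies of +14.4 kcal/mol for the 1,3-dioxolan-2-yl member and +16.6 kcal/mol for the ethoxy member.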